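`COC[C:1]1=[CH:9][CH2:7][N:4]=[N:5][C@H:3]1C`

Look at what sits around the reacting atoms: C1 carries a methoxymethyl group, C3 carries a methyl group and a hydrogen, and C7 is a bare methylene next to N4. The drawn ring holds six atoms, with one carbon-carbon double bond and one nitrogen-nitrogen double bond. Here is the reaction: `COC[C:1]1=[CH:9][CH2:7][N:4]=[N:5][C@H:3]1C>>COC/[C:1]([CH:9]=[CH2:7])=[CH:3]/C.[N:4]#[N:5]`. As drawn, from left to right, this step is a retro-Diels-Alder loss of dinitrogen from a 3,6-dihydropyridazine to a diene. Read across the arrow and you see that C7-N4 and C3-N5 break. C1-C3 rises to a double bond, C7-C9 rises to a double bond, C9-C1 drops to a single bond, and N5-N4 becomes the triple bond of dinitrogen.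

What would you expect from these structures alone? The forecaster reasoned that the dinitrogen triple bond would be enormously favourable to form. It expected the step to run strongly downhill. The forecaster reasoned that the barrier should be lower than for the loss of a carbon-only fragment, yet thermal activation should still be needed. It pictured the two carbon-nitrogen bonds stretching in concert as conjugation developed in the diene.

So how high is the barrier? One convention before any number: energies are given in electronic energy at ωB97M-V/def2-TZVP//B3LYP-D3(BJ)/def2-SVP in the gas phase, unless something else is named, and a barrier is counted from the reactant at its lowest located minimum. The calculation finds a 16.7 kcal/mol barrier in electronic energy above the reactant at its lowest located minimum at ωB97M-V/def2-TZVP//B3LYP-D3(BJ)/def2-SVP in the gas phase. The blind forecast of 27.0 kcal/mol for the barrier in electronic energy above the reactant at its lowest located minimum at ωB97M-V/def2-TZVP//B3LYP-D3(BJ)/def2-SVP in the gas phase came out 10.3 kcal/mol too high.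

You can quote this saddle point in other kinds of energy. Zero-point energy is the vibrational energy a molecule keeps even in its lowest state. Include it and you have a 14.4 kcal/mol barrier in electronic energy with zero-point energy above the reactant at its lowest located minimum at ωB97M-V/def2-TZVP//B3LYP-D3(BJ)/def2-SVP in the gas phase. Next in line stands a 14.7 kcal/mol barrier in enthalpy above the reactant at its lowest located minimum at ωB97M-V/def2-TZVP//B3LYP-D3(BJ)/def2-SVP in the gas phase. One kind further you reach a 14.1 kcal/mol barrier in free energy (harmonic, 1 atm) above the reactant at its lowest located minimum at ωB97M-V/def2-TZVP//B3LYP-D3(BJ)/def2-SVP in the gas phase. What about the low modes? You get a 14.1 kcal/mol barrier in free energy (low modes after Grimme, 1 atm) above the reactant at its lowest located minimum at ωB97M-V/def2-TZVP//B3LYP-D3(BJ)/def2-SVP in the gas phase. And the standard state? It brings a 14.1 kcal/mol barrier in free energy (harmonic, 1 M) above the reactant at its lowest located minimum at ωB97M-V/def2-TZVP//B3LYP-D3(BJ)/def2-SVP in the gas phase and a 14.1 kcal/mol barrier in free energy (low modes after Grimme, 1 M) above the reactant at its lowest located minimum at ωB97M-V/def2-TZVP//B3LYP-D3(BJ)/def2-SVP in the gas phase.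

Now hold the geometries and change the method. On the geometries optimised at B3LYP-D3(BJ)/def2-SVP, the saddle point's and those of the minima on both sides, the barrier in electronic energy above the reactant at its lowest located minimum in the gas phase comes to 13.2 kcal/mol at B3LYP-D3(BJ)/def2-SVP, 11.3 kcal/mol at B3LYP-D3(BJ)/def2-TZVP, 17.5 kcal/mol at ωB97X-D/6-311+G(d,p), 19.5 kcal/mol at ωB97X-D/def2-SVP and 16.7 kcal/mol at ωB97M-V/def2-TZVP. Take the shifts one at a time: in electronic energy in the gas phase, the change from B3LYP-D3(BJ)/def2-SVP to B3LYP-D3(BJ)/def2-TZVP//B3LYP-D3(BJ)/def2-SVP lowers the barrier, counted from the reactant at its lowest located minimum, by 1.9 kcal/mol. Second, in electronic energy in the gas phase, the change from B3LYP-D3(BJ)/def2-SVP to ωB97X-D/6-311+G(d,p)//B3LYP-D3(BJ)/def2-SVP raises the barrier, counted from the reactant at its lowest located minimum, by 4.4 kcal/mol. Third, in electronic energy in the gas phase, the change from B3LYP-D3(BJ)/def2-SVP to ωB97X-D/def2-SVP//B3LYP-D3(BJ)/def2-SVP raises the barrier, counted from the reactant at its lowest located minimum, by 6.3 kcal/mol.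

Where does the step lead? The calculation arrives at a -33.9 kcal/mol reaction energy in electronic energy between the minima at the two ends of the path at ωB97M-V/def2-TZVP//B3LYP-D3(BJ)/def2-SVP in the gas phase. Beside it stands a -29.7 kcal/mol reaction energy in electronic energy between the minima at the two ends of the path at B3LYP-D3(BJ)/def2-SVP in the gas phase. Third comes a -34.9 kcal/mol reaction energy in electronic energy between the separate, relaxed molecules of the two sides at ωB97M-V/def2-TZVP//B3LYP-D3(BJ)/def2-SVP in the gas phase. The blind forecast of -45.0 kcal/mol for the reaction energy in electronic energy between the separate, relaxed molecules of the two sides at ωB97M-V/def2-TZVP//B3LYP-D3(BJ)/def2-SVP in the gas phase came out 10.1 kcal/mol too low.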